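On the board we have `[H]/N=[C:1]1\O[CH:5]1[CH:8]=[CH2:7].N[CH:6]=O>>[H]/N=[C:1](\O/[CH:5]=[CH:8]\[CH3:7])[C:6](N)=O`, the first reaction, and `C=[CH:9][O:4]C.N=[C:10]=[O:14]>>[H]/N=[C:10](/[O:14][CH:9]=C)[O:4]C`, the second reaction. How far apart do the barrier of formamide opening the vinyl-bearing three-membered ring and the barrier of isocyanic acid taking up methyl vinyl ether lie, in electronic energy and in free energy?

Let us begin with the first reaction and read its left side slowly. The ring-bearing molecule has three ring atoms: C1, an unlabelled oxygen and C5. C1 carries a doubly bonded nitrogen, and that nitrogen carries a hydrogen. C5 carries a hydrogen of its own and a vinyl group, whose inner carbon is C8 and whose methylene end is C7. Beside it stands formamide, where C6 holds an amino group, a carbonyl oxygen and H6. The hydrogens of the ring molecule sit on the imine nitrogen, on C5, on C8 and on C7; those of formamide sit on the amino nitrogen and on C6.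

Now we follow the atoms across the arrow. C1-C5 breaks, which opens the ring, and the oxygen stays bonded to both carbons, now as a link in an open chain. C1-C6 forms. C6-H6 breaks and C7-H6 forms: H6 passes from the carbonyl carbon to the methylene end of the vinyl group. C7-C8 drops to a single bond and C5-C8 rises to a double bond. The reacting atoms form a ring of six atoms at the transition state: C1, C5, C8, C7, H6 and C6. On the right, C7 is a methyl carbon, the double bond stands between C5 and C8 on the oxygen, and C6 is the carbon of a primary amide attached to C1. The amino group and the carbonyl oxygen stay on C6 throughout. What is new on the right is a carbon-carbon bond joining the amide carbon to the imine carbon, and a propenyl group on oxygen.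

Now the second reaction. Methyl vinyl ether has O4 between a methyl group and C9, the inner carbon of its vinyl group. Isocyanic acid is a chain of three heavy atoms, a nitrogen with its hydrogen, then C10, then O14, with a double bond on each side of C10. In the ether, hydrogens sit on the methyl group and on both vinyl carbons. O4-C10 forms, C9-O14 forms, and C9-O4 breaks. C10-O14 drops to a single bond. The reacting atoms form a ring of four atoms at the transition state: O4, C10, O14 and C9. Following the groups, the vinyl group passes from O4 to O14, and the methyl group stays on O4, which is now bonded to C10. On the right, C10 carries the nitrogen with its hydrogen and both oxygens.

The drawings part in several places. A ring of three atoms opens in the first reaction, and the second reaction starts from open chains. A new carbon-carbon bond appears in the first reaction, and every bond that changes in the second reaction joins a carbon to an oxygen. Looking at which atoms sit at the changing bonds, we note that in the first reaction a hydrogen is among the atoms whose bonds form or break, in the second reaction none is; both start from two molecules and end as one; the two are paired because their electronic barriers lie within 5.0 kcal/mol, their heavy atoms within three, they share no molecule and are not of one class.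

Back on the board, each right side holds a carbon doubly bonded to a nitrogen with its hydrogen, and the same carbon carries an oxygen with a carbon-carbon double bond beyond it. The level is ωB97M-V/def2-TZVP on geometries from B3LYP-D3(BJ)/def2-SVP in the gas phase throughout; each barrier is counted from the separated molecules. Zero-point and thermal terms come from a frequency calculation at B3LYP-D3(BJ)/def2-SVP, at 298.15 K.

From electronic energy to free energy, the first reaction's barrier in kcal/mol reads 67.3 (electronic energy), 65.4 (zero-point energy added), 64.6 (enthalpy), 77.9 (free energy, harmonic, 1 atm), 76.3 (free energy, low modes after Grimme, 1 M). The second reaction's barrier in kcal/mol: electronic energy 67.2; with zero-point energy 67.9; enthalpy 67.0; free energy (harmonic, 1 atm) 79.1; free energy (low modes after Grimme, 1 M) 77.3.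

Moving the standard state from 1 atm to 1 M lowers both free-energy barriers by 1.9 kcal/mol at 298.15 K (RT ln 24.46): in each reaction two molecules become one saddle point. What is left of the last step once the standard state is set aside, +0.3 in the first reaction and +0.1 kcal/mol in the second, is the low modes' treatment after Grimme.

In electronic energy and in free energy (low modes after Grimme, 1 M) alike the two barriers lie within 1.0 kcal/mol of each other. Zero-point energy changes the first reaction's barrier less the second's by -2.6, the step to enthalpy by +0.1, the step to free energy by +1.2 and the last step by +0.2 kcal/mol: -1.1 kcal/mol in all, from +0.1 kcal/mol in electronic energy to -1.0 kcal/mol in free energy (low modes after Grimme, 1 M); a plus raises the first reaction's barrier against the second's. The largest of the four parts is that of zero-point energy; in 57 of every 100 pairs of this kind (a hydrogen at the changing bonds in one reaction alone; both from two molecules to one) chosen as this one is, computed alike, in which one step leads at all, the same step leads; zero-point energy and the step to free energy pull against each other. Zero-point energy shifts the first reaction's barrier by -1.9 and the second reaction's by +0.7 kcal/mol; the lower of the two steps is the first reaction's.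

The bond C6-H6 sits in formamide, joining the carbonyl carbon to the one hydrogen that it carries. As drawn, the first reaction starts with eight bonds to hydrogen, the second with seven. Above 2,500 cm-1 the first reaction has eight modes in the two separate molecules and seven at the saddle point, the second seven and seven; in both the first count equals the number of bonds to hydrogen atoms; the first reaction has one such mode fewer at its saddle point and one bond to hydrogen that breaks, C6-H6; the second reaction has none fewer and none that breaks. The first reaction's zero-point step has -4.4 from the modes above 2,500 cm-1 and +2.5 kcal/mol from all other modes together, the second's +0.1 and +0.6 kcal/mol: the part of the modes above 2,500 cm-1 is the lower in the first reaction. In this pair, as in 67 of 100 of its kind, the lower zero-point step is that of the reaction with a hydrogen among the atoms whose bonds form or break; here every pair of the kind is counted, whichever step leads, and only the two zero-point steps are compared. Stretches of bonds to hydrogen make up the modes above 2,500 cm-1; the first reaction's saddle point has one such stretch fewer than the two separate molecules, that of the bond to hydrogen that breaks, and that stretch's zero-point energy comes off the barrier; all other modes together close again 1.9 kcal/mol of the gap of 4.5 kcal/mol that the modes above 2,500 cm-1 put between the two zero-point steps.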